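On seeing `[CH:4]#[N+:8][CH2-:5].FC(F)C[C:3]#[CH:9]>>FC(F)C[C:3]1=[CH:9][CH:4]=[N:8][CH2:5]1`, the forecaster thought of a highly reactive three-atom array meeting a terminal alkyne with only an alkyl chain on it. As drawn, from left to right, this step is a 1,3-dipolar cycloaddition of a nitrile ylide to an alkyne. Partner A is `[CH:4]#[N+:8][CH2-:5]`, which bears C4, C5 and N8, and partner B is `[CH:9]#[C:3]CC(F)F`, which bears C3 and C9.

The drawn atoms fix what has to change. Partner A runs from C4 through N8 to C5. Partner B has its triple bond between C3 and C9, and a methylene group links C3 to the difluoromethyl group. The new bonds are C4-C9 and C5-C3. The drawn product has a five-membered ring. In that ring C9-C3 is drawn as a double bond, C4 and N8 share a double bond, and C5 is a methylene carbon.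

The difluoromethyl group was thought to be too remote from C3 to matter much. The forecaster reasoned that the free-energy barrier from the separated molecules would come mainly from the entropy cost of bringing two molecules together. The forecaster argued that good orbital overlap between two terminal carbons should make C4-C9 the shorter forming bond. The forecaster expected C5-C3 to stay longer, with the substituted alkyne carbon C3 at one end. The forecaster concluded that a strongly exergonic step should have an early transition state, with both forming bonds still long.

Three questions then go to the calculation: how high is the barrier, how long is each forming bond at the saddle point, and how far along the path does that point lie? The barrier comes first, and it can be taken apart into the cost of deforming each partner and the interaction of the deformed pair. For the energies from here on, the level is ωB97M-V/def2-TZVP//B3LYP-D3(BJ)/def2-SVP in the gas phase and the energies are given in free energy (low modes after Grimme, 1 atm), unless something else is named; a barrier is counted from the separated molecules. In the electronic account, the 10.1 kcal/mol of electronic energy to distort partner A, the 6.9 kcal/mol of electronic energy to distort partner B and the electronic interaction energy of -10.4 kcal/mol between them add up to the barrier of 6.6 kcal/mol in electronic energy above the separated molecules at B3LYP-D3(BJ)/def2-SVP in the gas phase. Between the partners, the electronic distortion energy of partner A at B3LYP-D3(BJ)/def2-SVP in the gas phase, 10.1 kcal/mol, is larger than that of partner B, 6.9 kcal/mol.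

Next come the continuum models, applied to the same electronic barrier. Going from the gas phase to a conductor-like polarizable continuum model of acetonitrile at B3LYP-D3(BJ)/def2-SVP, in electronic energy, raises the barrier, counted from the separated molecules, by 2.0 kcal/mol, and going from the gas phase to the SMD (solvation model based on density) continuum model of acetonitrile at B3LYP-D3(BJ)/def2-SVP, in electronic energy, raises the barrier, counted from the separated molecules, by 1.6 kcal/mol. Going from the gas phase to a conductor-like polarizable continuum model of toluene at B3LYP-D3(BJ)/def2-SVP, in electronic energy, raises the barrier, counted from the separated molecules, by 1.1 kcal/mol, and going from the gas phase to the SMD (solvation model based on density) continuum model of toluene at B3LYP-D3(BJ)/def2-SVP, in electronic energy, moves the barrier, counted from the separated molecules, by 0.8 kcal/mol, which counts as about the same.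

Turning to free energy, the barrier in free energy (low modes after Grimme, 1 atm) above the separated molecules in the gas phase, always with the saddle point and the minima on both sides as optimised at B3LYP-D3(BJ)/def2-SVP, comes to 19.3 kcal/mol at B3LYP-D3(BJ)/def2-SVP, 22.9 kcal/mol at B3LYP/6-31G(d), 18.0 kcal/mol at B3LYP-D3(BJ)/6-31G(d), 21.9 kcal/mol at M06-2X/def2-TZVP and 21.6 kcal/mol at ωB97M-V/def2-TZVP. The blind forecast of 17.0 kcal/mol for the barrier in free energy (low modes after Grimme, 1 atm) above the separated molecules at ωB97M-V/def2-TZVP//B3LYP-D3(BJ)/def2-SVP in the gas phase lies 4.6 kcal/mol under the calculated value.

The lengths of the forming bonds are the next question. The optimised structure has a C4-C9 distance of 2.42 Å at the transition state, on the way to a C4-C9 distance of 1.47 Å at the product end of the path. The blind forecast of 2.25 Å for C4-C9 at the transition state is 0.17 Å shorter than the calculated value. The other forming bond stands at a C5-C3 distance of 2.47 Å, on the way to a C5-C3 distance of 1.51 Å at the product end of the path. The blind forecast of 2.50 Å for C5-C3 at the transition state is 0.03 Å longer than the calculated value and counts as a hit. Side by side, C5-C3 at the transition state, 2.47 Å, is longer than C4-C9, 2.42 Å.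

How charge has moved between the partners is a further question about the same point. For this and for the bonds, the charges are IAO charges and the bond orders are of Wiberg's kind, in the IAO basis, at B3LYP-D3(BJ)/def2-SVP. Partner A has given up 0.10 e of charge at the transition state, and partner B has taken up 0.10 e of charge at the transition state. On C4 the calculation shows a charge of -0.22 e on C4 at the reactant end of the path and a charge of -0.11 e on C4 at the transition state.

Two further bonds belong in the account of the saddle point. The optimised structure has a bond order of 2.64 for C9-C3 and a bond order of 1.48 for N8-C5. For the forming bonds, the bond order of C4-C9 at the transition state, 0.23, and that of C5-C3, 0.21, are about the same. C4-C9 has made 20% of its change in bond order at the transition state, and C5-C3 has made 20% of its change in bond order. Along the path the bonds change in one stage, and along the path C5-C3 and C4-C9 change together. On average the two forming bonds stand at 20% of their change in bond order at the transition state. The blind forecast that the transition state would be early holds: the saddle point is early.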